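Which groups sit on the reacting atoms? The reaction as drawn is `c1cc([C@H:8]2[CH:6]=[CH:2][CH2:4][N:1]=[N:5]2)co1>>c1cc(/[CH:8]=[CH:6]/[CH:2]=[CH2:4])co1.[N:5]#[N:1]`. C8 carries one hydrogen and a furan ring, attached through a ring carbon that is not next to the oxygen, and it is a stereocentre. Its other two neighbours are N5 and C6. C6 and C2 each carry one hydrogen and share a carbon-carbon double bond. C4 is a methylene carbon, bonded to C2 and N1.

What kind of ring is this? The reactant `C1=C[C@H](c2ccoc2)N=NC1` holds a ring of six members, four carbons and two nitrogens, beside the furan. The two nitrogens are neighbours and share a double bond, and the furan ring is the only substituent.

Which bonds must break? The products are `[CH2:4]=[CH:2]/[CH:6]=[CH:8]/c1ccoc1` and `[N:5]#[N:1]`. The two nitrogens leave as a free molecule, so C8-N5 and C4-N1 break, one bond at each end of the nitrogen pair. No new bond appears between atoms that were unbonded in the reactant. The double bond N1-N5 becomes the triple bond of the nitrogen molecule.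

What becomes of the four carbons? They stay joined as an open chain, with the furan ring on C8 at one end and a methylene group at C4 on the other. C8-C6 rises to a double bond, C2-C4 rises to a double bond, and C6-C2 drops to a single bond. The one double bond in the middle of the chain gives way to two double bonds, one at each end. The stereocentre at C8 is gone, and the product is drawn with C8-C6 as a trans double bond.

How high is the barrier to this loss of the nitrogen molecule? Energies are electronic, at B3LYP-D3(BJ)/def2-SVP; the barrier is counted from the minimum at the reactant end of the path; each number in a solvent rests on single points at the gas-phase geometries and is set against the gas phase; 0.5 kcal/mol or less counts as about the same. The calculation gives the step a barrier of 5.4 kcal/mol in the gas phase.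

For acetonitrile, the conductor-like model raises the barrier by 1.7 kcal/mol; SMD raises it by 2.2 kcal/mol. For toluene, the conductor-like model raises the barrier by 0.9 kcal/mol; SMD raises it by 1.1 kcal/mol. In the conductor-like model the barrier comes out 0.8 kcal/mol higher in acetonitrile than in toluene.

The charges are IAO charges. The labelled atoms are the carbons C8, C6, C2 and C4 and the nitrogens N1 and N5; at them C8-N5 and C4-N1 break, C8-C6 and C2-C4 rise to double bonds, C6-C2 drops to a single bond, and N1-N5 becomes a triple bond. The labelled atoms bear about as much charge, whatever its sign, at the transition state as at the reactant end of the path. Take 100 steps computed alike whose labelled atoms bear about as much charge, signs aside, at the transition state: acetonitrile in the conductor-like model lowers the barrier in 54 of them, leaves it about the same in 33 and raises it in 13; this step is among the 13 with the higher barrier; in SMD acetonitrile raises this step's barrier.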